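`C[C:6](=[O:2])[N:9](C)[SiH2:4]C1CCCC1`

A: Start with what is drawn. N9 carries a methyl group and the silicon Si4, and it is joined to the carbonyl carbon C6. C6 bears a second methyl group and the oxygen O2. Si4 bears two hydrogens and a cyclopentyl ring.

B: And the step itself?

A: Here it is: `C[C:6](=[O:2])[N:9](C)[SiH2:4]C1CCCC1>>C/[C:6]([O:2][SiH2:4]C1CCCC1)=[N:9]\C`

B: What changes across that arrow?

A: Si4-O2 forms and Si4-N9 breaks. N9-C6 rises to a double bond, and C6-O2 drops to a single bond.

B: What do you call it?

A: The step drawn here, read from left to right, is a 1,3-shift of a silyl group from nitrogen to oxygen.

B: How high should the barrier be, judging from the structures alone?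

A: The forecaster pictured silicon bridging nitrogen and oxygen. It reasoned that silicon would expand its coordination readily. The forecaster concluded that the climb would stay below that of a carbon shift; it expected some partial bond loss to keep the barrier from being trivial.

B: And the energy of the whole step?

A: The forecaster reasoned that silicon would bond more strongly to oxygen than to nitrogen. It assumed that the amide unit would give up more delocalisation than the product would gain. The forecaster judged that the silicon-oxygen bond would tip the balance, and that the product would lie slightly below the reactant.

B: Then let us turn to the calculation.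

A: Here the level is ωB97M-V/def2-TZVP//B3LYP-D3(BJ)/def2-SVP in the gas phase, energies are told in electronic energy and a barrier is measured from the minimum at the reactant end of the path, save where something else is named.

B: How high is the saddle point?

A: The calculation finds a barrier of 13.2 kcal/mol at ωB97M-V/def2-TZVP//B3LYP-D3(BJ)/def2-SVP in the gas phase, in electronic energy, above the minimum at the reactant end of the path. The blind forecast of 23.0 kcal/mol for the barrier in electronic energy above the minimum at the reactant end of the path at ωB97M-V/def2-TZVP//B3LYP-D3(BJ)/def2-SVP in the gas phase proved 9.8 kcal/mol too high.

B: That is the bare electronic energy. What comes next?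

A: Zero-point energy is the vibrational energy a molecule keeps even at absolute zero. With that term the path has a barrier of 12.6 kcal/mol at ωB97M-V/def2-TZVP//B3LYP-D3(BJ)/def2-SVP in the gas phase, in electronic energy with zero-point energy, above the minimum at the reactant end of the path.

B: And enthalpy?

A: Next comes a barrier of 12.3 kcal/mol at ωB97M-V/def2-TZVP//B3LYP-D3(BJ)/def2-SVP in the gas phase, in enthalpy, above the minimum at the reactant end of the path.

B: Free energy?

A: Here the saddle point stands at a barrier of 12.9 kcal/mol at ωB97M-V/def2-TZVP//B3LYP-D3(BJ)/def2-SVP in the gas phase, in free energy (harmonic, 1 atm), above the minimum at the reactant end of the path.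

B: What about the low modes?

A: Their treatment leaves a barrier of 12.9 kcal/mol at ωB97M-V/def2-TZVP//B3LYP-D3(BJ)/def2-SVP in the gas phase, in free energy (low modes after Grimme, 1 atm), above the minimum at the reactant end of the path.

B: And the standard state?

A: That change brings a barrier of 12.9 kcal/mol at ωB97M-V/def2-TZVP//B3LYP-D3(BJ)/def2-SVP in the gas phase, in free energy (harmonic, 1 M), above the minimum at the reactant end of the path. The last combination is a barrier of 12.9 kcal/mol at ωB97M-V/def2-TZVP//B3LYP-D3(BJ)/def2-SVP in the gas phase, in free energy (low modes after Grimme, 1 M), above the minimum at the reactant end of the path.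

B: Where does the step lead?

A: The step has a 4.8 kcal/mol reaction energy at ωB97M-V/def2-TZVP//B3LYP-D3(BJ)/def2-SVP in the gas phase, in electronic energy, between the minima at the two ends of the path. It also shows a 6.3 kcal/mol reaction energy at B3LYP-D3(BJ)/def2-SVP in the gas phase, in electronic energy, between the minima at the two ends of the path. The blind forecast of -3.0 kcal/mol for the reaction energy in electronic energy between the minima at the two ends of the path at ωB97M-V/def2-TZVP//B3LYP-D3(BJ)/def2-SVP in the gas phase proved 7.8 kcal/mol too low.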